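`F/[CH:3]=[CH:1]/[CH:8]=[CH2:4].Fc1cc(F)cc(C[CH:5]=[O:6])c1`

Start with what sits where. Fluorine sits on C3, at one end of the diene, and the other end, C4, is a bare methylene end. The aldehyde carbon C5 carries a methylene link to a phenyl ring with two fluorines, and O6 is the carbonyl oxygen. The step as drawn is `F/[CH:3]=[CH:1]/[CH:8]=[CH2:4].Fc1cc(F)cc(C[CH:5]=[O:6])c1>>Fc1cc(F)cc(C[C@H:5]2[CH2:4][CH:8]=[CH:1][C@H:3](F)[O:6]2)c1`. The step drawn here, read from left to right, is a hetero-Diels-Alder reaction of a diene with a heterodienophile.

Two bonds form, C4-C5 and C3-O6. C5-O6 drops to a single bond, C8-C1 rises to a double bond, and C4-C8 and C1-C3 each drop to a single bond. The product is a six-membered ring holding O6, with fluorine and O6 both on C3 and the arm with the phenyl ring on C5. The transition state on this path is exo.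

From the structures one would expect a carbonyl to be a poor partner for a diene with no acid present. The forecaster reasoned that the strong carbon-oxygen double bond would pair badly with the diene. The fluorine on C3 should lower the orbital energy of the diene and work against the aldehyde carbon. The forecaster expected a barrier above that of an all-carbon cycloaddition. For the overall energy the forecaster pictured three pi bonds traded for two sigma bonds and a new double bond. It expected less gain from the carbon-oxygen pi bond than in the all-carbon case. Fluorine and the ring oxygen on C3 should add some stabilisation, and losing the conjugated diene should cost something. Overall the reaction should run moderately downhill.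

Energies are given in electronic energy at ωB97M-V/def2-TZVP//B3LYP-D3(BJ)/def2-SVP in the gas phase and a barrier is counted from the separated molecules, unless something else is named. The calculation finds a barrier that comes to 20.6 kcal/mol above the separated molecules, in electronic energy at ωB97M-V/def2-TZVP//B3LYP-D3(BJ)/def2-SVP in the gas phase. On the height of the climb, the blind forecast of 29.0 kcal/mol for the barrier in electronic energy above the separated molecules at ωB97M-V/def2-TZVP//B3LYP-D3(BJ)/def2-SVP in the gas phase turned out 8.4 kcal/mol too high.

Zero-point energy is the vibrational energy that a molecule keeps even at absolute zero. Counting it brings a barrier that comes to 23.1 kcal/mol above the separated molecules, in electronic energy with zero-point energy at ωB97M-V/def2-TZVP//B3LYP-D3(BJ)/def2-SVP in the gas phase. Next comes a barrier that comes to 21.9 kcal/mol above the separated molecules, in enthalpy at ωB97M-V/def2-TZVP//B3LYP-D3(BJ)/def2-SVP in the gas phase. The step then shows a barrier that comes to 37.1 kcal/mol above the separated molecules, in free energy (harmonic, 1 atm) at ωB97M-V/def2-TZVP//B3LYP-D3(BJ)/def2-SVP in the gas phase. Changing how the low modes are handled leads to a barrier that comes to 37.7 kcal/mol above the separated molecules, in free energy (low modes after Grimme, 1 atm) at ωB97M-V/def2-TZVP//B3LYP-D3(BJ)/def2-SVP in the gas phase. Changing the standard state leads to a barrier that comes to 35.2 kcal/mol above the separated molecules, in free energy (harmonic, 1 M) at ωB97M-V/def2-TZVP//B3LYP-D3(BJ)/def2-SVP in the gas phase. The last entry for this saddle point is a barrier that comes to 35.9 kcal/mol above the separated molecules, in free energy (low modes after Grimme, 1 M) at ωB97M-V/def2-TZVP//B3LYP-D3(BJ)/def2-SVP in the gas phase.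

The path ends with a -34.4 kcal/mol reaction energy between the minima at the two ends of the path, in electronic energy at ωB97M-V/def2-TZVP//B3LYP-D3(BJ)/def2-SVP in the gas phase. The geometry method has a -30.5 kcal/mol reaction energy between the minima at the two ends of the path, in electronic energy at B3LYP-D3(BJ)/def2-SVP in the gas phase. The two sides also show a -38.3 kcal/mol reaction energy between the separate, relaxed molecules of the two sides, in electronic energy at ωB97M-V/def2-TZVP//B3LYP-D3(BJ)/def2-SVP in the gas phase. The blind forecast of -21.0 kcal/mol for the reaction energy in electronic energy between the separate, relaxed molecules of the two sides at ωB97M-V/def2-TZVP//B3LYP-D3(BJ)/def2-SVP in the gas phase turned out 17.3 kcal/mol too high.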